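What sits on the reacting atoms? The diene `C/[CH:1]=[CH:4]/[CH:8]=[CH:2]/Cl` carries a methyl group on its end carbon C1 and a chlorine on its other end carbon C2, with C4 and C8 as the two inner carbons. The aldehyde `Fc1cc(F)cc([CH:9]=[O:6])c1` has its carbonyl carbon C9 bonded to a phenyl ring with two fluorines and doubly bonded to O6.

Which bonds can form? Each end of the diene can take either end of the carbonyl. On paths 3 and 4, C2-C9 forms and C1-O6 forms. Written out for path 4, that is `C/[CH:1]=[CH:4]/[CH:8]=[CH:2]/Cl.Fc1cc(F)cc([CH:9]=[O:6])c1>>C[C@@H:1]1[CH:4]=[CH:8][C@H:2](Cl)[C@@H:9](c2cc(F)cc(F)c2)[O:6]1`. On paths 1 and 2, C1-C9 forms and C2-O6 forms, and chlorine and oxygen then share the carbon C2. Either way the product has a six-membered ring with one oxygen in it. C4-C8 gains double-bond character, and C1-C4, C2-C8 and C9-O6 drop to single bonds. Each pair of new bonds comes in two forms: path 1 is endo and path 2 exo, path 3 is endo and path 4 exo.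

Which of these paths should have the lowest barrier? The forecaster reasoned that the chlorine lone pair would stabilise cationic character at C2 when oxygen closes there. It reasoned that the products of paths 1 and 2 would gain from a chlorine and an oxygen on one carbon. The forecaster thought that the aryl carbon would meet the methyl group on those paths, and mistook methyl for the smaller group, though it is at least as bulky as chlorine. On that mistaken premise, the forecaster judged that C9 would have a worse approach to the chlorine-bearing C2 on paths 3 and 4. It expected that paths 1 and 2 would lie below paths 3 and 4 by a clear margin. The forecaster reasoned that attraction between the aryl ring and the diene would favour endo over exo in both pairs, by a gap smaller than that margin.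

How high are the four barriers? Unless something else is named, barriers are counted from the separated molecules and given in electronic energy, in the gas phase, at ωB97M-V/def2-TZVP//B3LYP-D3(BJ)/def2-SVP. The blind forecast that the barriers would rise in the order path 1, path 2, path 3 and path 4 does not hold: in rising order of the barrier in electronic energy above the separated molecules at ωB97M-V/def2-TZVP//B3LYP-D3(BJ)/def2-SVP in the gas phase: path 3, 20.5 kcal/mol; path 4, 22.9 kcal/mol, and path 1, 23.0 kcal/mol, about the same; path 2, 25.9 kcal/mol.

What separates the two paths that share C2-C9 and C1-O6 as new bonds? They differ as endo and exo. The barrier in electronic energy above the separated molecules at ωB97M-V/def2-TZVP//B3LYP-D3(BJ)/def2-SVP in the gas phase of path 3 lies 2.4 kcal/mol below that of path 4. Path 3 is favoured over path 4, of the paths computed.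

Next come the transition states. The bond orders are of Wiberg's kind, in the IAO basis, at B3LYP-D3(BJ)/def2-SVP. Where on the way from reactants to product does each one stand? The transition state is central in all four paths.

The endo path with C2-C9 and C1-O6 as new bonds is path 3, and its saddle point has C2-C9 at 2.08 Å and C1-O6 at 1.94 Å at the transition state of path 3. There the two forming bonds have made 45% of their change in bond order on average, and the calculation assigns a synchronicity of 0.98 at the transition state of path 3. C2-C9 and C1-O6 are about equally far along at the transition state of path 3.

Its exo partner, path 4, shows C2-C9 at 2.14 Å and C1-O6 at 1.92 Å at the transition state of path 4. For this structure the two forming bonds have made 44% of their change in bond order on average, alongside a synchronicity of 0.99 at the transition state of path 4. C1-O6 and C2-C9 are about equally far along at the transition state of path 4.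

And the pair that makes C1-C9 and C2-O6? The endo path 1 comes to C1-C9 at 2.05 Å and C2-O6 at 1.94 Å at the transition state of path 1. That saddle point has a synchronicity of 0.90 at the transition state of path 1, and the two forming bonds have made 43% of their change in bond order on average at the transition state of path 1. The exo path 2 comes to C1-C9 at 2.11 Å and C2-O6 at 1.92 Å at the transition state of path 2. Its saddle point has a synchronicity of 0.93 at the transition state of path 2, and the two forming bonds have made 43% of their change in bond order on average at the transition state of path 2.

One more set of barriers belongs to the optimised structures themselves. Path 3 has a barrier on path 3 of 15.4 kcal/mol in electronic energy above the separated molecules at B3LYP-D3(BJ)/def2-SVP in the gas phase. Path 4 has a barrier on path 4 of 17.3 kcal/mol in electronic energy above the separated molecules at B3LYP-D3(BJ)/def2-SVP in the gas phase. Path 1 has a barrier on path 1 of 18.6 kcal/mol in electronic energy above the separated molecules at B3LYP-D3(BJ)/def2-SVP in the gas phase. Path 2 has a barrier on path 2 of 21.3 kcal/mol in electronic energy above the separated molecules at B3LYP-D3(BJ)/def2-SVP in the gas phase.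

What reaction energies do the four ring closures show? In rising order of the reaction energy in electronic energy between the separate, relaxed molecules of the two sides at ωB97M-V/def2-TZVP//B3LYP-D3(BJ)/def2-SVP in the gas phase: path 2, -28.9 kcal/mol; path 3, -26.3 kcal/mol, and path 4, -25.8 kcal/mol, about the same; path 1, -23.4 kcal/mol.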